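The forecaster could see the structures, the bonds that change, the level, the medium and the question; it could see no number of the calculation. The step as drawn is `C[C:9](=[O:6])[C:10](c1cccnc1)=[C:4]=[O:5].C1C[C:2](=[O:8])C1>>C[C:9]1=[C:10](c2cccnc2)[C:4](=[O:5])[O:8][C:2]2(CCC2)[O:6]1`. The step drawn here, read from left to right, is a [4+2] cycloaddition of an alpha-oxoketene with a carbonyl compound to a 1,3-dioxin-4-one. Partner A is `C[C:9](=[O:6])[C:10](=[C:4]=[O:5])c1cccnc1`, which bears C4, O5, O6, C9 and C10, and partner B is `[O:8]=[C:2]1CCC1`, which bears C2 and O8.

What can be read off the drawing alone? In partner A, C10 carries the ketene carbon C4, a pyridine ring and the acetyl carbon C9, whose oxygen is O6. In partner B, C2 is the carbonyl carbon of a four-membered ring and O8 is its oxygen. Two bonds form, O6-C2 and C4-O8. C9-C10 rises to a double bond, while O6-C9, C10-C4 and C2-O8 each drop to a single bond. The product holds a six-membered ring with two ring oxygens, and the four-membered ring stays in place.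

What, then, should the step look like from the structures alone? The forecaster reasoned that C4 was the most electrophilic site in partner A and that O8 was the nucleophilic end of partner B. It argued that the acetyl group and the pyridine ring should activate C4 further. It thought the carbonyl carbon of the four-membered ring would be an unusually willing site for a new bond. It expected a concerted but strongly asynchronous step, with C4-O8 substantially formed and O6-C2 still long. It reasoned that polar character and the high reactivity of ketenes should keep the barrier in check. The forecaster concluded that the transition state would be central, because one bond would be well developed and the other only beginning.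

How high is the climb to the transition state? Energies are given in electronic energy at B3LYP-D3(BJ)/def2-TZVP//B3LYP-D3(BJ)/def2-SVP in the gas phase, unless something else is named, and a barrier is counted from the separated molecules. For the step as drawn the calculation gives a barrier in electronic energy above the separated molecules at B3LYP-D3(BJ)/def2-TZVP//B3LYP-D3(BJ)/def2-SVP in the gas phase that comes to 4.7 kcal/mol. The blind forecast of 18.0 kcal/mol for the barrier in electronic energy above the separated molecules at B3LYP-D3(BJ)/def2-TZVP//B3LYP-D3(BJ)/def2-SVP in the gas phase was 13.3 kcal/mol too high.

Where does the path end? The step carries a reaction energy in electronic energy between the separate, relaxed molecules of the two sides at B3LYP-D3(BJ)/def2-TZVP//B3LYP-D3(BJ)/def2-SVP in the gas phase that comes to -24.1 kcal/mol.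

How long are the two new bonds at the saddle point? The optimised structure has O6-C2 measuring 2.30 Å at the transition state. The forecast of 2.25 Å for O6-C2 was 0.05 Å too short, which counts as a hit. The same structure has C4-O8 measuring 1.98 Å. The forecast of 1.75 Å for C4-O8 was 0.23 Å too short. In the product, the ring holds O6-C2 measuring 1.42 Å at the product end of the path and C4-O8 measuring 1.37 Å. The saddle point itself has a single imaginary frequency of 127i cm-1, and of the stretching of the two forming bonds in the imaginary mode, C4-O8 makes up 57%.

Which pair of frontier orbitals stands closest, and which way does charge move between the two molecules? The gap from the HOMO of partner B to the LUMO of partner A at B3LYP-D3(BJ)/def2-SVP, 4.9 eV, is smaller than the gap from the HOMO of partner A to the LUMO of partner B at B3LYP-D3(BJ)/def2-SVP, 6.1 eV. The charges are IAO charges and the bond orders are of Wiberg's kind, in the IAO basis, at B3LYP-D3(BJ)/def2-SVP. Between the partners, partner B has given up 0.15 e of charge at the transition state, and partner A has taken up 0.15 e of charge at the transition state.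

What has happened by then to the bonds already present in the two partners? Along the chain of partner A, the saddle point has C9-C10 with a bond order of 1.15 at the transition state and O6-C9 with a bond order of 1.66. At the ketene end it has C10-C4 with a bond order of 1.42 and C4-O5 with a bond order of 2.01. The carbonyl group of partner B shows C2-O8 with a bond order of 1.69.

The last question is how far along the path the saddle point stands. The new bonds show O6-C2 with a bond order of 0.10 and C4-O8 with a bond order of 0.28. O6-C2 stands at 11% of its change in bond order, and C4-O8 stands at 27% of its change in bond order. On average the two forming bonds stand at 19% of their change in bond order. The pair of new bonds has a synchronicity of 0.58 at the transition state. The blind forecast that the transition state would be central does not hold: this is an early transition state. On the same geometries the more reliable ωB97M-V/def2-TZVP gives this step a reaction energy of -31.9 kcal/mol.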